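Which bonds, by their atom labels, have to be made and broken in `[N-:6]=[N+:5]=[O:9].COC(C[C:1]#[CH:7])OC>>COC(C[c:1]1[o:9][n:5][n:6][cH:7]1)OC`?

The step drawn here, read from left to right, is a 1,3-dipolar cycloaddition of nitrous oxide to an alkyne.

Two bonds form: O9-C1 and N6-C7. No bond is drawn as breaking outright. O9-N5 drops to a single bond, and C1-C7 drops to a double bond.

What does nitrous oxide bring to these bonds? It is a chain of three atoms joined by two double bonds. The end atom N6 has a formal negative charge, the middle atom N5 has a formal positive charge, and the other end atom, O9, has no formal charge.

What sits at the two alkyne carbons? The alkyne is terminal. C7 carries a hydrogen, and C1 carries a methylene group, whose other neighbour is a carbon with two methoxy groups and a hydrogen.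

What is new in the product? It has a five-membered ring of C1, O9, N5, N6 and C7, and it has no formal charges. C1 now bears O9 and the methylene group, and C7 bears N6 and its hydrogen.

The two barriers told here count from the separated molecules; in this class two molecules meet at the saddle point; all at B3LYP-D3(BJ)/def2-SVP in the gas phase, the geometries and harmonic frequencies too.

The energy that vibrations keep at absolute zero, the zero-point energy, differs between starting point and saddle point: that difference is added to the electronic barrier.

A correction of +0.6 kcal/mol leads from this step's barrier of 22.4 kcal/mol in electronic energy to 23.0 kcal/mol with zero-point energy.

In the 119 steps counted for this class the median correction is +0.6 kcal/mol, four in five from +0.5 kcal/mol to +0.7 kcal/mol; this step's correction lies inside that range.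

Adding 0.6 kcal/mol to the electronic barrier of each of these steps gave the one with zero-point energy to within 0.1 kcal/mol in at least four cases in five: the margin to keep.

Applied here the rule yields 23.0 kcal/mol, the calculation 23.0 kcal/mol; that leaves 0.0 kcal/mol, which is inside the margin.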